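`CCOC(=O)[C:6]#[N+:2][O-:5].C/[CH:7]=[CH:9]/C=O`

Notes to self on this cycloaddition step, so I can rebuild it from the drawing alone. On one side, C6 carries the ethyl ester group and is triple-bonded to N2, and N2 carries O5. The formal charges are plus on N2 and minus on O5. That unit is a nitrile oxide. On the other side is an alkene, C7 double-bonded to C9. C7 carries a methyl group and a hydrogen, C9 carries the formyl group and a hydrogen, and methyl and formyl are drawn on opposite sides of the double bond. The chain C6, N2, O5 has two ends, C6 and O5, and the alkene has two ends, C7 and C9.

Written out with labels, the reaction is `CCOC(=O)[C:6]#[N+:2][O-:5].C/[CH:7]=[CH:9]/C=O>>CCOC(=O)[C:6]1=[N:2][O:5][C@H:9](C=O)[C@H:7]1C`.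

Which end goes to which? As drawn, C6 joins C7 and O5 joins C9. So the oxygen ends up on the carbon with the formyl group, and the carbon with the ester group ends up on the carbon with the methyl group. C6-C7 forms and O5-C9 forms in the same step. C6-N2 drops to a double bond, and C7-C9 drops to a single bond. The formal charges on N2 and O5 are gone in the product. The product is a five-membered ring, running C6, N2, O5, C9, C7 and back to C6, with its double bond between C6 and N2. C9 and C7 are now ring stereocentres, each with one hydrogen. The ester carbon stays bonded directly to C6 and the formyl carbon directly to C9. Both groups come through unchanged, and so does the methyl group on C7.

At the saddle point the reacting atoms form a ring of five atoms. How high is the climb to that saddle point?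

Energies are electronic, at B3LYP-D3(BJ)/def2-SVP; the barrier is counted from the complex of the two partners; each number in a solvent rests on single points at the gas-phase geometries and is set against the gas phase; 0.5 kcal/mol or less counts as about the same. The calculation gives this step a barrier of 13.4 kcal/mol in the gas phase. In acetonitrile the conductor-like model lowers the barrier by 0.8 kcal/mol and SMD lowers it by 0.8 kcal/mol. In toluene the conductor-like model lowers the barrier by 0.4 kcal/mol and SMD lowers it by 0.2 kcal/mol: both count as about the same as in the gas phase. Between the two solvents in the conductor-like model the barrier differs by 0.4 kcal/mol, which counts as about the same. Charges are IAO charges. The labelled atoms are C6, N2 and O5 of the nitrile oxide and C7 and C9 of the alkene, and at them C6-C7 and O5-C9 form, C6-N2 drops to a double bond and C7-C9 drops to a single bond. The labelled atoms bear 0.15 e less charge, whatever its sign, at the transition state than at the reactant end of the path. In every 100 steps computed alike whose labelled atoms bear over 0.10 e less charge, signs aside, at the transition state, acetonitrile in the conductor-like model lowers the barrier in 31, raises it in 33 and leaves it about the same in 36: this step belongs to the 31 with the lower barrier; in SMD acetonitrile lowers this step's barrier.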